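The methyl member: `C[CH:3]=[C:1]=O.CC(C)(C)[CH:2]=[O:7]>>CC(C)(C)[C@H:2]1[C@@H:3](C)[C:1](=O)[O:7]1`

The fluoro member: `O=[C:1]=[CH:3]F.CC(C)(C)[CH:2]=[O:7]>>CC(C)(C)[C@@H:2]1[C@H:3](F)[C:1](=O)[O:7]1`

Taken from left to right as drawn, the one reaction is a [2+2] cycloaddition of a ketene with a carbonyl compound to a beta-lactone and so is the other.

The methyl member and the fluoro member use the same aldehyde partner: carbon C2 double-bonded to oxygen O7, with a tert-butyl group on C2. Their bond changes are the same as well. Beside that aldehyde, each left-hand side has a ketene, in which C1 is double-bonded to C3 and also carries an oxygen of its own. Each right-hand side has one molecule, built from both partners. That molecule contains a four-membered ring of three carbons and one oxygen. The ring runs from C1 to C3, on to C2, on to O7 and back to C1. Two bonds form that the left-hand side lacks: C3-C2 and C1-O7. Gone are the double bonds between C3 and C1 and between C2 and O7: C3-C1 drops to a single bond, and so does C2-O7. One group is changed. The methyl member has a methyl group on C3, and the fluoro member has a fluorine atom there. On the left-hand side, this group stands on the end carbon of the ketene, directly on an atom whose bonds change. On the right-hand side, it is still on C3, now a ring carbon bonded to both C1 and C2.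

A difference of 1.0 kcal/mol or less is too close to call; above that, the lower reaction energy is the more negative or less positive one; reactants and products keep their gas-phase structures, and the solvent model is applied to these in a single-point calculation; the level B3LYP-D3(BJ)/def2-SVP and electronic energy are common to the four reaction energies; right-hand side less left-hand side, taken between the separate, relaxed molecules of the two sides: that is either member's reaction energy.

In the gas phase the reaction energy of the methyl member is -30.6 kcal/mol and that of the fluoro member -44.8 kcal/mol: the fluoro member is lower in reaction energy by 14.2 kcal/mol.

The reaction energies in a conductor-like polarizable continuum model of acetonitrile are -31.1 kcal/mol (the methyl member) and -44.7 kcal/mol (the fluoro member); the two differ by 13.6 kcal/mol, with the fluoro member the lower.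

The fluoro member's reaction energy less the methyl member's equals the energy of an exchange on paper, in which the fluoro member's reaction runs forwards and the methyl member's backwards.

On going from the gas phase to the conductor-like model of acetonitrile the reaction energy of the methyl member shifts by -0.5 kcal/mol, the one of the fluoro member by +0.1 kcal/mol: the difference goes from -14.2 kcal/mol to -13.6 kcal/mol, a change of 0.6 kcal/mol.

For 461 pairs from 357 reactions of the class, by size, reaction energies shift by 0.5 kcal/mol in the median and differences change by 0.3 kcal/mol; eight in ten differences change by no more than 0.8 kcal/mol; a lower member is named in the gas phase in 393 pairs; in the conductor-like model of acetonitrile that member stays lower in 383, gives way in none, and the call is too close in 10; this pair is part of that count.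

On a further pair from this class, take the difference in the conductor-like model of acetonitrile to be its value in the gas phase: within 0.8 kcal/mol of that value eight times out of ten; the ranking is kept in 383 of 393 ranked pairs; the 0.3 kcal/mol of a difference compares with 0.5 kcal/mol for a reaction energy on its own: larger, though not double; what is measured is the change of medium, not the error of the continuum model.

In this pair the difference changes by 0.6 kcal/mol, within the rule's 0.8 kcal/mol; the fluoro member stays the lower member, in the gas phase and in the conductor-like model of acetonitrile.

How often such an estimate holds was counted on some computed cases of the class; for further cases it may hold less often.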